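The forecaster thought of the silyl group straight away on seeing `CC(=O)O[C:5]1=[CH:6][C@H:3]([SiH3:7])[CH:9]=[CH:8]1>>CC(=O)O[C:5]1=[CH:8][C@@H:9]([SiH3:7])[CH:3]=[CH:6]1`. I read the drawing for myself before going on. The ring has five carbons. C5 carries the acetoxy group. Si7 sits on C3, and C3 is bonded to C6 and C9. As drawn, from left to right, this step is a [1,5]-sigmatropic shift of a silyl group around a cyclopentadiene ring. Now I commit to the list of changes. Si7-C9 forms. Si7-C3 breaks. C3-C6 rises to a double bond. C8-C5 rises to a double bond. C9-C8 drops to a single bond. C5-C6 drops to a single bond. That settles what has to happen.

How would it happen? I follow the forecaster here. The forecaster reasoned that large, polarizable silicon could bridge C3 and C9 with long partial bonds. The forecaster argued that the two ends of the step were mirror images of one compound. It concluded that the transition state should be symmetric, with silicon roughly equidistant from C3 and C9. The forecaster expected the two distances to be nearly equal and stretched beyond an ordinary single bond. It reasoned that bonds from silicon to carbon start out long, so the stretch should stay moderate. The forecaster judged that the acetoxy group would have a small influence on the barrier because it stands on neither exchanging carbon. The forecaster guessed the barrier from those matching ends and from the ease of a silyl shift. It expected the transition state to sit centrally along the path.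

That is the forecast. I turn to the calculation, and I begin with the bond that breaks. The calculation starts me with Si7-C3 measuring 1.92 Å at the reactant end of the path. Next comes Si7-C3 measuring 2.17 Å at the transition state. The forecast of 2.27 Å for Si7-C3 is 0.10 Å longer than the calculated value and counts as a hit.

Now the bond that forms. The optimised structure has Si7-C9 measuring 2.16 Å. The forecast of 2.27 Å for Si7-C9 is 0.11 Å longer than the calculated value and counts as a hit. I set the two side by side. Si7-C9 at the transition state, 2.16 Å, and Si7-C3, 2.17 Å, are about the same. The new bond ends up as Si7-C9 measuring 1.92 Å at the product end of the path.

Is this a true saddle point? The transition state has a single imaginary frequency of 370i cm-1. Si7-C9 makes up 50% of the stretching of the two forming and breaking bonds in the imaginary mode, and Si7-C3 makes up 50% of the stretching of the two forming and breaking bonds in the imaginary mode.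

Next I need the height of the climb. What follows is electronic energy at ωB97M-V/def2-TZVP on geometries from B3LYP-D3(BJ)/def2-SVP in the gas phase wherever nothing else is named, with each barrier counted from the minimum at the reactant end of the path. For this shift I get a barrier in electronic energy above the minimum at the reactant end of the path at ωB97M-V/def2-TZVP//B3LYP-D3(BJ)/def2-SVP in the gas phase that comes to 12.9 kcal/mol. The blind forecast of 14.0 kcal/mol for the barrier in electronic energy above the minimum at the reactant end of the path at ωB97M-V/def2-TZVP//B3LYP-D3(BJ)/def2-SVP in the gas phase lies 1.1 kcal/mol over the calculated value and counts as a hit.

I still want to know how the electrons are shared out. The charges are IAO charges and the bond orders are of Wiberg's kind, in the IAO basis, at B3LYP-D3(BJ)/def2-SVP. I take the migrating atom. Silicon starts with 0.65 e on Si7 at the reactant end of the path, and the structure at the top has 0.67 e on Si7 at the transition state. Now the carbon it leaves. Here I find -0.35 e on C3 at the reactant end of the path, set beside -0.24 e on C3 at the transition state. Then the carbon it reaches. This one has -0.15 e on C9 at the reactant end of the path, set beside -0.24 e on C9 at the transition state.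

Now the bond orders, with the silicon bonds taken as a pair. The structure shows Si7-C9 with a bond order of 0.43 and Si7-C3 with a bond order of 0.42. I go round the ring. The two bonds that gain order stand as C3-C6 with a bond order of 1.34 and C8-C5 with a bond order of 1.41. The two that lose order stand as C9-C8 with a bond order of 1.34 and C5-C6 with a bond order of 1.40.

How far along is the step at the top? Si7-C9 has covered 50% of the way to its product bond order, and Si7-C3 has covered 51% of the way to its product bond order. The two forming and breaking bonds have made 50% of their change in bond order on average. The path runs in one stage. The blind forecast that the transition state would be central holds: this is a central transition state.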